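`O=[C:4]1[O:2][C@@H:10]2[CH:6]=[CH:1][C@@:9]1(C(F)(F)F)[CH:3]=[C:5]2Br`

The bonds to look at are C9-C4 and C10-O2, in the step `O=[C:4]1[O:2][C@@H:10]2[CH:6]=[CH:1][C@@:9]1(C(F)(F)F)[CH:3]=[C:5]2Br>>O=[C:4]=[O:2].FC(F)(F)[c:9]1[cH:1][cH:6][cH:10][c:5](Br)[cH:3]1`. As drawn, from left to right, this step is a retro-Diels-Alder loss of carbon dioxide from the bicyclic adduct of a 2-pyrone and an alkyne. Both of these bonds break, and no two atoms that are apart in the reactant end up bonded in the products. The reactant has a bicyclic skeleton of three bridges, each of two atoms, between two bridgehead carbons. These bridgeheads are C9 and C10. C9 carries the trifluoromethyl group and C10 a hydrogen. One bridge is the ester unit, in which C4 bears the carbonyl oxygen and is bonded to C9, while O2 is bonded to C10. Another is the double bond C1-C6, with C1 on C9 and C6 on C10. The remaining bridge is the double bond C3-C5, with C3 on C9 and C5 on C10, and C5 carries the bromine. Two molecules stand on the product side. One is carbon dioxide, in which O2-C4 rises to a double bond. The other is a benzene ring made up of the six carbons C9, C1, C6, C10, C5 and C3. In it the trifluoromethyl group on C9 and the bromine on C5 are meta, with C3 between them, and C1, C6, C10 and C3 each carry a hydrogen. Each reaction energy is taken between the separate, relaxed molecules of the two sides; the comparison is of electronic energies in the gas phase; the geometries come from B3LYP-D3(BJ)/def2-SVP and stay the same at both levels. The reaction energy of this step is -49.6 kcal/mol at M06-2X/def2-TZVP, -47.3 kcal/mol at ωB97M-V/def2-TZVP: a shift of +2.3 kcal/mol. For this class (367 counted steps), the shift has a median of +2.7 kcal/mol, eight of ten from +2.4 kcal/mol to +3.2 kcal/mol; among those counted, this step lies under that span. As to a further step of the class, add 2.7 kcal/mol to its reaction energy at M06-2X/def2-TZVP to estimate the one at ωB97M-V/def2-TZVP, with a margin of 0.5 kcal/mol (how far that span reaches from its median); that margin is on the change of level alone. Worked on this step, -49.6 kcal/mol plus 2.7 kcal/mol makes -46.9 kcal/mol, where ωB97M-V/def2-TZVP gives -47.3 kcal/mol, a gap of 0.4 kcal/mol, inside the margin; a step beyond the span's end nearer the median can still lie inside the margin, which is the span's longer side.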